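`C[C@@]12C[O:7][C@@H:3]1[CH2:9]2`

I start with the bonds. C3-H3 breaks. C9-C3 breaks. C9-H3 forms. That is the whole list of bonds made and cut, and I hold on to it.

Now the structures. The reactant is `C[C@@]12C[O:7][C@@H:3]1[CH2:9]2`. C3 carries H3 and is bonded to O7 and to C9. C9 is a methylene carbon. It sits in a three-membered ring, and that ring shares an edge with a four-membered ring that contains O7. The product is `CC1([CH3:9])C[O+:7]=[C-:3]1`. The three-membered ring is gone. C9 has picked up H3 and is now a methyl group on the quaternary carbon. C3 has no hydrogen left. It is drawn with a negative formal charge, next to O7 with a positive one. The four-membered ring stays.

So H3 moves from C3 to its neighbour C9, and in the same step the two carbons part. At the saddle point three of the four named atoms form a ring. O7 is the labelled atom that has no share in the bonds cut or made, and one bond that changes lies outside that ring.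

I fix the convention next: barriers are counted from the minimum at the reactant end of the path; unless something else is named they are given in electronic energy, in the gas phase, at B3LYP-D3(BJ)/def2-SVP. The saddle point and the minima on both sides were optimised at B3LYP-D3(BJ)/def2-SVP. Every other level is a single point on those geometries.

My questions are plain. How high is the barrier at the geometry's own level? What do the other two levels give for it? What does the dispersion term do here?

Barriers come next, and I take them as one set: on the geometries optimised at B3LYP-D3(BJ)/def2-SVP, the saddle point's and those of the minima on both sides, the barrier in electronic energy above the minimum at the reactant end of the path in the gas phase comes to 55.0 kcal/mol at B3LYP-D3(BJ)/def2-SVP, 55.1 kcal/mol at B3LYP/def2-SVP and 54.0 kcal/mol at ωB97M-V/def2-TZVP.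

The reaction energies get their own look. For the geometry's own level the calculation returns a reaction energy of 27.2 kcal/mol in electronic energy between the minima at the two ends of the path at B3LYP-D3(BJ)/def2-SVP in the gas phase. With the dispersion term left out I have a reaction energy of 27.8 kcal/mol in electronic energy between the minima at the two ends of the path at B3LYP/def2-SVP//B3LYP-D3(BJ)/def2-SVP in the gas phase. The third level yields a reaction energy of 25.1 kcal/mol in electronic energy between the minima at the two ends of the path at ωB97M-V/def2-TZVP//B3LYP-D3(BJ)/def2-SVP in the gas phase.

Now the shifts in the barrier. On the dispersion term, at B3LYP-D3(BJ)/def2-SVP, in electronic energy, the D3(BJ) dispersion term moves the barrier, counted from the minimum at the reactant end of the path, by 0.1 kcal/mol, which counts as about the same. As for the third level, going from B3LYP-D3(BJ)/def2-SVP to ωB97M-V/def2-TZVP//B3LYP-D3(BJ)/def2-SVP, in electronic energy in the gas phase, moves the barrier, counted from the minimum at the reactant end of the path, by 0.9 kcal/mol, which counts as about the same.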